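`C[C:4](O)=[O:9].C[C:1](=O)[NH2:8]`

Two bonds have to be made and one has to be broken. C4-N8 forms, O9-C1 forms, and C1-N8 breaks. The whole change is written as `C[C:4](O)=[O:9].C[C:1](=O)[NH2:8]>>C[C:4](O)([O:9][C:1](C)=O)[NH2:8]`.

What do the drawn structures say about these atoms? In the acid `C[C:4](O)=[O:9]`, C4 is the carboxyl carbon and O9 is the oxygen drawn double-bonded to it. In the amide `C[C:1](=O)[NH2:8]`, C1 is the carbonyl carbon and N8 is the amino nitrogen attached to it. In the product `C[C:4](O)([O:9][C:1](C)=O)[NH2:8]`, the amino group stands on C4, and O9 links C4 to the acetyl carbon C1. The amino group has thus moved from one carbon to the other, and the acetyl group has moved onto an oxygen.

How are the reacting atoms arranged while this happens? C4, N8, C1 and O9 are the four atoms involved, and at the transition state they form a ring of four atoms. C4-O9 is the fourth side of that ring, drawn double in the acid and single in the product.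

Three things are open. Where on the path does the transition state lie? Do the three bond changes belong to a single event, or are they spread over separate ones? And how high is the barrier?

To follow bonds that are partly made, a measure is needed, and the bond orders are of Wiberg's kind, in the IAO basis. For the heights along the way, energies are given in electronic energy at B3LYP-D3(BJ)/def2-SVP in the gas phase, unless something else is named, and a barrier is counted from the complex of the two partners.

Where is the top of the path, and how do the sides of the ring look there? The calculation finds that 36% into the stretch of the path in which the bonds change, the electronic energy at B3LYP-D3(BJ)/def2-SVP in the gas phase stands at 56.2 kcal/mol above the complex of the two partners; C4-N8 is 1.63 Å long (bond order 0.71), O9-C1 is 1.88 Å long (0.37), C1-N8 is 1.62 Å long (0.71).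

How is such a transition state to be placed between the two ends? Judged by how far the bond changes have come, the transition state is central.

Which of the two new bonds has come further at that point? The calculation finds that at the transition state, O9-C1 is less advanced than C4-N8.

Is there any pause between the bond changes on the way across? According to the calculation, along the path the bonds change in one stage.

How high is the barrier, then? The path itself gives a barrier of 56.2 kcal/mol in electronic energy above the complex of the two partners at B3LYP-D3(BJ)/def2-SVP in the gas phase. On the same geometries, the calculation gives a barrier of 53.3 kcal/mol in electronic energy above the complex of the two partners at ωB97M-V/def2-TZVP//B3LYP-D3(BJ)/def2-SVP in the gas phase.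

What remains is the product end, where the amino group sits on its new carbon and the old carbon-nitrogen contact is the thing to look at. There, 100% into the stretch of the path in which the bonds change, the electronic energy at B3LYP-D3(BJ)/def2-SVP in the gas phase stands at 27.3 kcal/mol above the complex of the two partners; C4-N8 is 1.46 Å long (bond order 1.01), O9-C1 is 1.36 Å long (1.01), C1-N8 is 2.56 Å long (0.01).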